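Look at the two starting materials as drawn, `CO[C:4]1=[N:3][C@H:7](c2cccc([N+](=O)[O-])c2)[CH2:8]1` and `CO[C:4]1=[N:3][C@H:7](C2OCCO2)[CH2:8]1`. Each is a four-membered ring with one nitrogen in it. In both, C4 carries a methoxy group and is double-bonded to N3, C8 is a plain methylene, and C7 holds the one group that differs. On one side that group is a 3-nitrophenyl ring; on the other it is a dioxolane ring, attached through the carbon between its two oxygens. So the change sits directly on a reacting atom. The ring opens: C8-C7 breaks, N3-C7 rises to a double bond, C8-C4 rises to a double bond and C4-N3 drops to a single bond. The methoxy group stays on C4 all the way.

From the structures the forecaster reasoned that the ring of the 3-nitrophenyl group would line up with the forming carbon-nitrogen double bond and extend its conjugation at the transition state. It expected the nitro group to leave that benefit in place. The forecaster judged that the saturated carbon of the dioxolane group could not conjugate with the forming bond and would behave like a slightly deactivating alkyl group. The forecaster expected the 3-nitrophenyl member to have the lower barrier and guessed a figure for the gap between the two.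

The level is ωB97M-V/def2-TZVP//B3LYP-D3(BJ)/def2-SVP in the gas phase and the energies are given in electronic energy, unless something else is named; a barrier is counted from the reactant at its lowest located minimum. The blind forecast that the 3-nitrophenyl member would have the lower barrier holds: the barrier in electronic energy above the reactant at its lowest located minimum at ωB97M-V/def2-TZVP//B3LYP-D3(BJ)/def2-SVP in the gas phase for the 3-nitrophenyl member, 34.8 kcal/mol, is lower than that for the 1,3-dioxolan-2-yl member, 41.4 kcal/mol. On the size of the gap, the blind forecast of 3.0 kcal/mol for the gap by which the 3-nitrophenyl member would lie below the other, both barriers taken in electronic energy above the reactant at its lowest located minimum at ωB97M-V/def2-TZVP//B3LYP-D3(BJ)/def2-SVP in the gas phase, came out 3.6 kcal/mol too small. From one member to the other, the barrier in electronic energy above the reactant at its lowest located minimum at ωB97M-V/def2-TZVP//B3LYP-D3(BJ)/def2-SVP in the gas phase of the 3-nitrophenyl member lies 6.6 kcal/mol below that of the 1,3-dioxolan-2-yl member.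

Now to the transition state of each member. The changed group sits on C7. The bond to ask about is C8-C7, the one that breaks at that carbon. By bond order is meant the Wiberg bond order in the IAO basis, at B3LYP-D3(BJ)/def2-SVP. The two members are about the same in the C8-C7 distance and the share of its change in bond order that C8-C7 has made, all at the transition state. Along the path of the step, the transition state is central in both members.

The product side comes next. The 3-nitrophenyl member opens to `C=C(/N=C/c1cccc([N+](=O)[O-])c1)OC` and the dioxolane member opens to `C=C(/N=C/C1OCCO1)OC`. Comparing the two ends of the step, the reaction energy in electronic energy between the separate, relaxed molecules of the two sides at ωB97M-V/def2-TZVP//B3LYP-D3(BJ)/def2-SVP in the gas phase for the 3-nitrophenyl member, 1.9 kcal/mol, is lower than that for the 1,3-dioxolan-2-yl member, 9.1 kcal/mol.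

One more look at the two barriers closes the comparison. The barrier in electronic energy above the reactant at its lowest located minimum at B3LYP-D3(BJ)/def2-SVP in the gas phase for the 1,3-dioxolan-2-yl member, 38.1 kcal/mol, is higher than that for the 3-nitrophenyl member, 29.5 kcal/mol.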